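Which bonds change in this step, and how high is its barrier: `C[C@@:6]1(c2cccc(Cl)c2)[CH2:7][C:1](=O)[O:3]1>>C[C:6](c1cccc(Cl)c1)=[CH2:7].O=[C:1]=[O:3]`?

Start with what the drawing of `C[C@@:6]1(c2cccc(Cl)c2)[CH2:7][C:1](=O)[O:3]1` places around the atoms in question. C6 is a ring carbon with four different neighbours: a methyl group, a phenyl ring that carries chlorine at a meta position, the ring oxygen O3 and the ring methylene C7. No hydrogen stands on C6. C7 bears two hydrogens and links C6 to C1. C1 is the carbonyl carbon of the ester group: it holds its exocyclic oxygen by a double bond and is joined to O3 and C7. O3 closes the ring back to C6, so the ring holds four atoms, in the order C6, C7, C1, O3, and the ester group lies inside it.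

The step drawn here, read from left to right, is a loss of carbon dioxide from a beta-lactone ([2+2] cycloreversion to an alkene).

Now take the ring apart bond by bond. Two ring bonds break: C7-C1 and C6-O3. These are opposite sides of the ring and share no atom. The two remaining sides each gain a bond: C7-C6 rises to a double bond, and O3-C1 rises to a double bond.

The new carbon-carbon double bond defines `[CH2:7]=[C:6](C)c1cccc(Cl)c1`: C6 now bears the methyl group, the chlorophenyl ring and C7, and C7 is a methylene end. The stereocentre drawn at C6 is gone. The other product is `O=[C:1]=[O:3]`, in which C1 bears two doubly bonded oxygens, O3 and the original carbonyl oxygen.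

Electronic energies in the gas phase, barriers from the reactant at its lowest located minimum; both levels on geometries from B3LYP-D3(BJ)/def2-SVP.

38.3 kcal/mol at M06-2X/def2-TZVP, 38.2 kcal/mol at ωB97M-V/def2-TZVP: this step's barrier moves by -0.1 kcal/mol between the two.

For that change the class's median is -0.6 kcal/mol over 166 steps computed alike; eight of ten lie between -1.2 kcal/mol and 0.0 kcal/mol; this step lies inside that span.

The barrier at M06-2X/def2-TZVP with the class's median added came within 0.6 kcal/mol of the barrier at ωB97M-V/def2-TZVP in eight of ten or more of these steps: allow for as much on a next step of the class.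

Tried on this step: 37.7 kcal/mol expected, 38.2 kcal/mol found at ωB97M-V/def2-TZVP: off by 0.5 kcal/mol, inside the allowance.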